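Note to self on this step. Start with the frontier orbitals of the two molecules. Partner A is `CC(=O)[CH:4]=[N+:8]=[N-:1]`, which bears N1, C4 and N8, and partner B is `C/[CH:7]=[N:3]/c1ccc(F)cc1`, which bears N3 and C7. The reaction as drawn is `CC(=O)[CH:4]=[N+:8]=[N-:1].C/[CH:7]=[N:3]/c1ccc(F)cc1>>CC(=O)[C@H:4]1[N:8]=[N:1][N:3](c2ccc(F)cc2)[C@@H:7]1C`. As drawn, from left to right, this step is a 1,3-dipolar cycloaddition of a diazo compound to an imine.

The calculation has the HOMO of partner A at -6.9 eV at B3LYP-D3(BJ)/def2-SVP and the LUMO of partner A at -2.2 eV at B3LYP-D3(BJ)/def2-SVP. Alongside these stand the HOMO of partner B at -6.2 eV at B3LYP-D3(BJ)/def2-SVP and the LUMO of partner B at -1.1 eV at B3LYP-D3(BJ)/def2-SVP. Which filled orbital lies nearest to the empty orbital of the other molecule? The gap from the HOMO of partner B to the LUMO of partner A at B3LYP-D3(BJ)/def2-SVP, 4.0 eV, is smaller than the gap from the HOMO of partner A to the LUMO of partner B at B3LYP-D3(BJ)/def2-SVP, 5.8 eV.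

Now the drawing. C4 carries a hydrogen and the acetyl group and is bonded to N8, with N1 at the end of the chain. C7 carries a hydrogen and a methyl group and is double-bonded to N3, which bears the fluorophenyl ring. Two bonds form, C4-C7 and N1-N3, so a ring of five atoms closes through C4, N8, N1, N3 and C7. C4-N8 drops to a single bond, and C7-N3 drops to a single bond.

Open questions: how far apart are the atoms of each new bond at the transition state, which of the two has come further, and what remains of the drawn multiple bonds? The optimised structure has 1.99 Å for C4-C7 and 2.26 Å for N1-N3 at the transition state. The finished ring has C4-C7 measuring 1.53 Å at the product end of the path and N1-N3 measuring 1.35 Å.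

By bond order is meant the Wiberg bond order in the IAO basis, by charge the IAO charge, at B3LYP-D3(BJ)/def2-SVP. For the new bonds, the bond order of C4-C7 at the transition state, 0.49, is larger than that of N1-N3, 0.28. At the transition state, C4-C7 is further along than N1-N3. In terms of progress, C4-C7 has covered 50% of the way to its product bond order at the transition state, and N1-N3 has covered 24% of the way to its product bond order. Among the drawn multiple bonds, the structure keeps C4-N8 with a bond order of 1.12, C7-N3 with a bond order of 1.42 and N8-N1 with a bond order of 2.35.

Where does this point lie between the two ends? This is an early transition state, and the path runs in one stage.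

How high is the climb? The setting, unless another is named: enthalpy, ωB97M-V/def2-TZVP//B3LYP-D3(BJ)/def2-SVP, the gas phase, with a barrier measured from the complex of the two partners. The step has a barrier of 27.5 kcal/mol above the complex of the two partners, in enthalpy at ωB97M-V/def2-TZVP//B3LYP-D3(BJ)/def2-SVP in the gas phase. And where does it end? The path closes with a reaction energy of -12.5 kcal/mol between the minima at the two ends of the path, in enthalpy at ωB97M-V/def2-TZVP//B3LYP-D3(BJ)/def2-SVP in the gas phase.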